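Start with the drawing, and look at which groups sit at the reacting atoms: `C[C@H:8]([C:4](CC#N)=[O:1])[Si:2](C)(C)C>>C/[CH:8]=[C:4](\CC#N)[O:1][Si:2](C)(C)C`. What do you find on the left? You have a ketone with a trimethylsilyl group on the carbon next to its carbonyl. That carbon, C8, carries Si2, a methyl group and one hydrogen, and its configuration is drawn, which makes it a stereocentre. Its neighbour C4 is the carbonyl carbon, double-bonded to O1 and also bearing a cyanomethyl group. The step drawn here, read from left to right, is a 1,3-shift of a silyl group from carbon to oxygen.

And what is the molecule on the right? It is a silyl enol ether, with the trimethylsilyl group on O1. Which bond is new? Si2-O1 forms, joining silicon to the former carbonyl oxygen. Which bond is gone? Si2-C8 breaks. Between the two carbons and the oxygen, the drawing changes as well: C8-C4 rises to a double bond, and C4-O1 drops to a single bond. What has become of C8? It is now an alkene carbon bearing the methyl group and one hydrogen, and the new double bond is drawn with a defined geometry.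

Reaction energies are differences between the reactant and the product, each at its lowest located minimum; the geometries come from B3LYP-D3(BJ)/def2-SVP and stay the same at both levels; electronic energies in the gas phase are used throughout. This step's reaction energy is -12.2 kcal/mol at B3LYP/def2-SVP and -9.4 kcal/mol at B3LYP-D3(BJ)/def2-SVP; the shift is +2.8 kcal/mol. Within the class, over 203 counted steps, the median shift is +1.4 kcal/mol and eight of ten fall between +0.2 kcal/mol and +2.8 kcal/mol; this step, one of those counted, lies at the upper end of that span. As to a further step of the class, the reaction energy at B3LYP-D3(BJ)/def2-SVP is estimated as the one at B3LYP/def2-SVP plus 1.4 kcal/mol, allowing 1.4 kcal/mol, that span's farthest reach from its median; such a margin covers the move from one level to the other and says nothing of the error left at the second. This step by the rule: -12.2 kcal/mol plus 1.4 kcal/mol comes to -10.8 kcal/mol; at B3LYP-D3(BJ)/def2-SVP the calculation gives -9.4 kcal/mol, a gap of 1.4 kcal/mol, inside the margin.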